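`C=CC[N:2]=[N+:9]=[N-:3].c1cc(C[C:5]#[CH:8])co1>>C=CC[n:2]1[n:9][n:3][cH:8][c:5]1Cc1ccoc1`

`C[N:2]=[N+:9]=[N-:3].c1cc(C[C:5]#[CH:8])co1>>C[n:2]1[n:9][n:3][cH:8][c:5]1Cc1ccoc1`

The pair shown is made of two reactions of a single class: from left to right as drawn, a 1,3-dipolar cycloaddition of an azide to an alkyne each time.

One change separates the two drawings: where the allyl member has an allyl group on N2, the methyl member has a methyl group. On the left-hand side of each stands an azide, N2, N9 and N3 in a chain with a plus charge on N9 and a minus charge on N3, beside the same partner, `[CH:8]#[C:5]Cc1ccoc1`, a terminal alkyne: C8 carries the hydrogen, and C5 carries a methylene linked to a furan ring. On the right-hand side of each stands one molecule, a five-membered ring of N2, N9, N3, C8 and C5, with the formal charges gone. Two bonds are new, N2-C5 and N3-C8, and these close the ring. Between labelled atoms nothing is broken: C5-C8 is a triple bond on the left and a ring bond on the right, and N2-N9 and N9-N3, drawn double on the left, are ring bonds on the right. The changed group sits directly on N2, an atom whose bonds change, on both sides: on the end of the azide chain at left, on a ring nitrogen at right. The allyl group's carbon-carbon double bond stands one methylene away from N2.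

Structures are not part of the comparison: reactants and products are those optimised at B3LYP-D3(BJ)/def2-SVP for both levels; what is compared throughout is the electronic reaction energy in the gas phase; for both members the reaction energy is taken between the separate, relaxed molecules of the two sides, right-hand side less left-hand side; which member has the lower, that is the more negative, reaction energy is said only for differences above 1.0 kcal/mol.

At B3LYP-D3(BJ)/def2-SVP the allyl member shows a reaction energy of -78.1 kcal/mol, the methyl member one of -76.7 kcal/mol, so that the allyl member lies 1.4 kcal/mol lower.

The reaction energies at ωB97M-V/def2-TZVP are -77.3 kcal/mol (the allyl member) and -76.5 kcal/mol (the methyl member); the two differ by 0.8 kcal/mol: too close to call.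

The methyl member's reaction energy less the allyl member's equals the energy of an exchange on paper, in which the methyl member's reaction runs forwards and the allyl member's backwards.

Between B3LYP-D3(BJ)/def2-SVP and ωB97M-V/def2-TZVP the shifts in reaction energy are +0.8 kcal/mol for the allyl member, +0.2 kcal/mol for the methyl member; the difference between the two changes by 0.6 kcal/mol, from +1.4 kcal/mol to +0.8 kcal/mol.

The count for this class covers 420 pairs built from 327 reactions: 0.4 kcal/mol is the median size of a difference's change, 0.6 kcal/mol that of a reaction energy's shift; in eight pairs out of ten the change is 0.8 kcal/mol or less; a lower member can be named at B3LYP-D3(BJ)/def2-SVP in 264 pairs: at ωB97M-V/def2-TZVP the same member is lower in 237, the other in none, and the call is too close in 27; this pair was itself counted.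

In the case of one more pair from this class, the difference at ωB97M-V/def2-TZVP can be put equal to the one at B3LYP-D3(BJ)/def2-SVP, a rule that is off by 0.8 kcal/mol or less eight times out of ten; the ranking is kept in 237 of 264 ranked pairs; single reaction energies are shifted more, but less than twice as much: 0.6 kcal/mol against 0.4 kcal/mol in the median; whether either level is right in itself, these counts do not say.

This pair: a change of 0.6 kcal/mol in the difference, within the 0.8 kcal/mol that covers eight pairs in ten; the allyl member lies lower at B3LYP-D3(BJ)/def2-SVP, while at ωB97M-V/def2-TZVP no lower member can be named.

How often such an estimate holds was counted on some computed cases of the class; for further cases it may hold less often.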